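The forecaster had the drawn structures, the bonds that change, the level and the medium in front of it, and it had no number from the calculation: no energy, no length, no bond order. It could read which atoms are joined and which groups sit where. The step on the page is `O=C[C@@]1(Cl)C[C@@H:6]2[CH:3]=[CH:9][C@H:5]1[C:7](=O)[O:8]2>>O=[C:7]=[O:8].O=C[C@@]1(Cl)C[CH:6]=[CH:3][CH:9]=[CH:5]1`.

The step drawn here, read from left to right, is a retro-Diels-Alder loss of carbon dioxide from the bicyclic adduct of a 2-pyrone and an alkene.

Start with the reactant. It is a bridged bicycle with C5 and C6 as its bridgeheads and three bridges running between them. One bridge carries the double bond between C3 and C9. A second is the ester bridge, made of the carbonyl carbon C7 and the ring oxygen O8. The third is a methylene group on C6 and the carbon bearing the chlorine and the formyl group, and that carbon is joined to C5. As drawn, C5-C7 breaks and C6-O8 breaks, and the ester bridge leaves as carbon dioxide, where O8-C7 rises to a double bond. The carbocycle that remains has six ring atoms. In that ring, C3-C6 rises to a double bond, C5-C9 rises to a double bond, and C9-C3 drops to a single bond. The chlorine and the formyl group stay on their carbon, which takes no part in the new double bonds.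

The forecaster reasoned that a thermal extrusion of this sort should need heating. It guessed a barrier from that thought. The forecaster argued that the ring oxygen would make the two breaking bonds unequal. It expected the polarised carbon-oxygen bond to stretch further in relative terms, with the oxygen lone pairs able to carry partial charge as the bond lengthens. Since the carbon-oxygen bond should start shorter, the forecaster concluded that the two lengths would end close to one another at the transition state. The forecaster expected the step to be near thermoneutral or modestly exothermic. It concluded that the transition state should sit roughly midway along the path, with both bonds partly broken and the diene partly formed.

Now to the calculation. Unless the sentence names something else, read every energy as electronic energy at B3LYP-D3(BJ)/def2-SVP in the gas phase and every barrier as measured from the minimum at the reactant end of the path. For the climb out of the bicycle, the calculation gives a 30.4 kcal/mol barrier at B3LYP-D3(BJ)/def2-SVP in the gas phase, in electronic energy, above the minimum at the reactant end of the path. The blind forecast of 32.0 kcal/mol for the barrier in electronic energy above the minimum at the reactant end of the path at B3LYP-D3(BJ)/def2-SVP in the gas phase lies 1.6 kcal/mol over the calculated value and counts as a hit. The step as a whole comes out at a reaction energy of -12.4 kcal/mol at B3LYP-D3(BJ)/def2-SVP in the gas phase, in electronic energy, between the minima at the two ends of the path.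

Next, the geometry, beginning with the carbon-carbon bond. The optimised path has C5-C7 at 1.54 Å at the reactant end of the path and C5-C7 at 1.80 Å at the transition state. The forecast of 2.20 Å for C5-C7 is 0.40 Å longer than the calculated value. The bond to the ring oxygen is the other one to read, and the calculation places C6-O8 at 1.45 Å at the reactant end of the path and C6-O8 at 2.18 Å at the transition state. The forecast of 2.12 Å for C6-O8 is 0.06 Å shorter than the calculated value and counts as a hit. The two breaking bonds differ more in length at the transition state than the forecaster expected.

Charges are IAO charges and bond orders are Wiberg bond orders in the IAO basis. How far have the two breaking bonds come? The bond order of C6-O8 at the transition state, 0.28, is smaller than that of C5-C7, 0.58. In the remaining ring, the computed structure shows C3-C6 with a bond order of 1.41 at the transition state, C5-C9 with a bond order of 1.24 and C9-C3 with a bond order of 1.48. The leaving bridge has O8-C7 with a bond order of 1.51. C6-O8 has covered 69% of the way to its product bond order, and C5-C7 has covered 37% of the way to its product bond order. At the transition state, C6-O8 is further along than C5-C7. The two breaking bonds have made 53% of their change in bond order on average at the transition state. The path runs in one stage. The blind forecast that the transition state would be central holds: the transition state is central.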